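A first look at the structures goes to the atoms that have to meet: `C/[CH:8]=[S+:5]/[O-:9].O=C(c1ccco1)[CH:2]=[CH2:1]>>C[C@@H:8]1[S:5][O:9][CH2:1][C@@H:2]1C(=O)c1ccco1`. As drawn, from left to right, this step is a 1,3-dipolar cycloaddition of a sulfine (a thiocarbonyl oxide) to an alkene. Partner A is `C/[CH:8]=[S+:5]/[O-:9]`, which bears S5, C8 and O9, and partner B is `[CH2:1]=[CH:2]C(=O)c1ccco1`, which bears C1 and C2. In partner A, C8 carries a methyl group and a hydrogen and is double-bonded to S5, which bears a formal positive charge; O9, attached to S5, bears a formal negative charge. In partner B, the terminal methylene carbon C1 is double-bonded to C2, and C2 carries a carbonyl group joined to a furan ring. The product has a ring of five atoms, in the order C8, S5, O9, C1, C2. Two new bonds close that ring, C8-C2 and O9-C1. C8-S5 drops to a single bond, and C2-C1 drops to a single bond as well. The methyl group stays on C8, and the carbonyl group stays on C2.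

The forecaster reasoned that the ketone should pull electron density out of the alkene. C1 would then be the most electrophilic site of partner B. The forecaster thought of O9 as the nucleophilic end of partner A. The main orbital interaction should therefore pair O9 with C1. The forecaster concluded that O9-C1 should be the shorter of the two forming bonds at the transition state. C8-C2 was expected to be the longer one, since it would join the less polarized ends. The forecaster judged the sulfine a sluggish partner. Partner B was expected to be only moderately activated. The forecaster reasoned that bringing two molecules together should also cost a large entropy penalty in free energy. From these points it inferred its barrier in free energy for the step. The forecaster expected the transition state to sit roughly midway along the path. Both forming bonds should still be stretched relative to their final lengths.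

The path has a single stage, and its saddle point has a single imaginary frequency of 397i cm-1. The transition state has the endo shape, with the ketone carbonyl group s-cis to the C2-C1 double bond and the reacting atoms in a ring of five atoms. How far apart do the ends of the new bonds stand there? Between the two carbon ends, the optimised structure has C8-C2 at 2.42 Å at the transition state. The forecast of 2.35 Å for C8-C2 is 0.07 Å shorter than the calculated value and counts as a hit. At the oxygen end of the forming ring, the same structure shows O9-C1 at 1.92 Å. The forecast of 2.05 Å for O9-C1 is 0.13 Å longer than the calculated value and counts as a hit. The finished ring has C8-C2 at 1.56 Å at the product end of the path and O9-C1 at 1.41 Å. In the motion across the saddle point, of the stretching of the two forming bonds in the imaginary mode, C8-C2 makes up 39%.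

Energies come next. The level is ωB97M-V/def2-TZVP//B3LYP-D3(BJ)/def2-SVP in the gas phase and the energies are given in free energy (harmonic, 1 atm), unless something else is named; a barrier is counted from the separated molecules. What does the reshaping of the partners cost? The electronic distortion energy of partner B at B3LYP-D3(BJ)/def2-SVP in the gas phase, 8.5 kcal/mol, is smaller than that of partner A, 11.7 kcal/mol. Set against this cost stands an electronic interaction energy of -18.4 kcal/mol between the two distorted partners at the transition state at B3LYP-D3(BJ)/def2-SVP in the gas phase. Across the whole step, the calculation arrives at a reaction energy in free energy (harmonic, 1 atm) between the separate, relaxed molecules of the two sides at ωB97M-V/def2-TZVP//B3LYP-D3(BJ)/def2-SVP in the gas phase that comes to -15.9 kcal/mol. How high is the climb to the saddle point? The step has a barrier in free energy (harmonic, 1 atm) above the separated molecules at ωB97M-V/def2-TZVP//B3LYP-D3(BJ)/def2-SVP in the gas phase that comes to 27.4 kcal/mol. The blind forecast of 27.0 kcal/mol for the barrier in free energy (harmonic, 1 atm) above the separated molecules at ωB97M-V/def2-TZVP//B3LYP-D3(BJ)/def2-SVP in the gas phase lies 0.4 kcal/mol under the calculated value and counts as a hit.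

Now the frontier orbitals. Partner A has the HOMO of partner A at -6.7 eV at B3LYP-D3(BJ)/def2-SVP and the LUMO of partner A at -2.0 eV at B3LYP-D3(BJ)/def2-SVP. Partner B has the HOMO of partner B at -6.8 eV at B3LYP-D3(BJ)/def2-SVP and the LUMO of partner B at -2.1 eV at B3LYP-D3(BJ)/def2-SVP. Between the two partners, these orbitals leave a gap of 4.6 eV from the HOMO of partner A to the LUMO of partner B at B3LYP-D3(BJ)/def2-SVP, beside a gap of 4.8 eV from the HOMO of partner B to the LUMO of partner A at B3LYP-D3(BJ)/def2-SVP.

The electrons and the bonds remain. By bond order is meant the Wiberg bond order in the IAO basis, by charge the IAO charge, at B3LYP-D3(BJ)/def2-SVP. As for the flow of charge, partner A has given up 0.05 e of charge at the transition state, and partner B has taken up 0.05 e of charge at the transition state. Among the bonds present in the partners, the saddle point carries a C8-S5 bond order of 1.39 at the transition state, a C2-C1 bond order of 1.41 and an S5-O9 bond order of 1.10. How far have the new bonds come? Here C8-C2 has made 28% of its change in bond order, and O9-C1 has made 45% of its change in bond order. The two forming bonds have made 37% of their change in bond order on average. The blind forecast that the transition state would be central does not hold: this is an early transition state.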